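Which groups sit on or next to the reacting atoms in `N#CC[C:1](=[O:5])[CH:2]=[C:4]=[O:9].[CH2:8]=[O:3]>>N#CC[C:1]1=[CH:2][C:4](=[O:9])[O:3][CH2:8][O:5]1`? As drawn, from left to right, this step is a [4+2] cycloaddition of an alpha-oxoketene with a carbonyl compound to a 1,3-dioxin-4-one.

In `N#CC[C:1](=[O:5])[CH:2]=[C:4]=[O:9]`, C1 is a ketone carbon: it bears O5 as its carbonyl oxygen, a cyanomethyl group, and C2. C2 carries one hydrogen and stands between C1 and C4. C4 is the ketene carbon, with double bonds to C2 and to O9. The cyano group stands on the methylene carbon attached to C1, and neither the cyano group nor that methylene carbon changes a bond in this step.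

What does the second molecule bring? `[CH2:8]=[O:3]` is formaldehyde: C8 bears two hydrogens and a double bond to O3, and it carries no other group.

Where do the two molecules join? The atoms O5, C1, C2 and C4 make a chain, and O5 and C4 are its two ends. Two bonds form. O5-C8 forms between the ketone oxygen and the formaldehyde carbon. C4-O3 forms between the ketene carbon and the formaldehyde oxygen.

What becomes of the double bonds along the way? O5-C1 drops to a single bond. C8-O3 drops to a single bond. C2-C4 drops to a single bond. C1-C2 rises to a double bond. As drawn, no bond breaks.

What is new in the product? `N#CC[C:1]1=[CH:2][C:4](=[O:9])[O:3][CH2:8][O:5]1` holds a six-membered ring of C1, C2, C4, O3, C8 and O5. C8 now bears two ring oxygens, C4 is the carbon of a ring ester with O9 as its carbonyl oxygen, and the cyanomethyl group stays on C1, now an alkene carbon.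

The geometries come from B3LYP-D3(BJ)/def2-SVP; the barriers, electronic energies in the gas phase, count from the complex of the two partners. From the separated molecules this step's barrier at B3LYP/def2-SVP reads 1.8 kcal/mol; they first bind to a complex 3.3 kcal/mol below them, and from that complex the barriers here are counted. The depth of the complex is no sharp number here: in a double-zeta basis close partners borrow each other's basis functions, and that lowers both the complex and the transition state by a few kcal/mol against the separated molecules.

5.1 kcal/mol at B3LYP/def2-SVP, 4.3 kcal/mol at B3LYP-D3(BJ)/def2-SVP: this step's barrier moves by -0.8 kcal/mol between the two. In its class, 248 steps computed alike, the same change comes to -0.7 kcal/mol in the median and to between -1.7 kcal/mol and +1.4 kcal/mol in eight of ten: this step lies inside that span. What to allow for on a next step of this class computed alike: 2.1 kcal/mol around the barrier at B3LYP/def2-SVP with the class's median added, as in eight of ten or more of these steps. On this step itself 5.1 kcal/mol with the median added gives 4.4 kcal/mol, 0.1 kcal/mol from the 4.3 kcal/mol at B3LYP-D3(BJ)/def2-SVP: within that allowance; taken as it is, the barrier at B3LYP/def2-SVP misses that at B3LYP-D3(BJ)/def2-SVP by 0.8 kcal/mol; this step is itself among the 248 steps counted.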